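`O=c1o[cH:5][cH:3][cH:8][cH:2]1.Clc1cccc([CH:6]=[CH2:1])c1>>O=C1O[C@H:5]2[CH:3]=[CH:8][C@@H:2]1[CH2:1][C@H:6]2c1cccc(Cl)c1`

`O=c1o[cH:5][cH:3][cH:8][cH:2]1.C1CC1[CH:6]=[CH2:1]>>O=C1O[C@H:5]2[CH:3]=[CH:8][C@@H:2]1[CH2:1][C@H:6]2C1CC1`

As drawn, from left to right, either reaction is a Diels-Alder reaction of a 2-pyrone with an alkene.

Both reactions share one partner, the pyrone, a six-membered unsaturated lactone. Its ring runs from the ring oxygen through C5, C3, C8 and C2 to the carbonyl carbon, which closes back on the oxygen. These four carbons are the diene, with C5 bonded to the ring oxygen and C2 to the carbonyl carbon. The other partner is in each case an alkene: a terminal methylene carbon, C1, doubly bonded to C6, which bears one hydrogen and one substituent. The same two bonds form in both reactions: C2-C1 joins the methylene end to the carbon beside the carbonyl, and C5-C6 joins the substituted alkene carbon to the carbon beside the ring oxygen. No bond breaks as drawn. C1-C6 drops to a single bond, C2-C8 and C3-C5 drop to single bonds, and C8-C3 rises to a double bond. The one group that changes sits on C6, an atom of the new bond C5-C6. In the 3-chlorophenyl member it is a benzene ring attached through one ring carbon, with a chlorine atom two ring bonds from that carbon. In the cyclopropyl member it is a cyclopropane ring, attached through one of its carbons. Each product is a bridged bicyclic lactone with C5 and C2 as bridgeheads, linked by the ester unit, by C3 and C8, and by C1 and C6.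

The zero of both barriers is the separated molecules; at 1.0 kcal/mol or less a gap counts as too close to call; no structure is optimised anew for the other kind of energy: geometries and harmonic frequencies are those of B3LYP-D3(BJ)/def2-SVP; the level and the medium stay the same throughout: B3LYP-D3(BJ)/def2-SVP, in the gas phase; 298.15 K and 1 atm, ideal gas, are the conditions of the free energies; the free energy, unlike the electronic energy, counts that two separate molecules give up free motion to reach one saddle point.

In electronic energy one finds a barrier of 15.1 kcal/mol for the 3-chlorophenyl member and of 17.6 kcal/mol for the cyclopropyl member, a gap of 2.5 kcal/mol with the 3-chlorophenyl member as the lower.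

The 3-chlorophenyl member comes to a barrier of 30.6 kcal/mol in free energy, the cyclopropyl member to one of 32.3 kcal/mol: the two lie 1.7 kcal/mol apart, and the 3-chlorophenyl member has the lower barrier.

From electronic energy to free energy the 3-chlorophenyl member's barrier moves by +15.5 kcal/mol and the cyclopropyl member's by +14.7 kcal/mol; the cyclopropyl member's barrier less the 3-chlorophenyl member's makes a gap of +2.5 kcal/mol before the change and of +1.7 kcal/mol after, a move of 0.8 kcal/mol.

Across 178 counted pairs of 125 reactions in this class, barriers move by 15.0 kcal/mol in the median, gaps by 0.4 kcal/mol, each taken without its sign; in eight of ten pairs the gap moves by 0.7 kcal/mol at most; where the gap is called in electronic energy, in 128 pairs, the order holds in free energy in 116, turns in 1 and is too close to call in 11; the count takes in this pair too.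

When a further pair of the class is taken up, the estimate of the gap in free energy is the gap in electronic energy, to within 0.7 kcal/mol in eight cases of ten; a single barrier is another matter: its median move, 15.0 kcal/mol, is at least twice the gap's, 0.4 kcal/mol; what is counted is what the change of the kind of energy does to a pair's gap, not the error of the harmonic treatment.

This pair's own move of the gap, 0.8 kcal/mol, lies beyond the 0.7 kcal/mol that covers eight cases of ten; the pair's order holds: the 3-chlorophenyl member has the lower barrier in electronic energy and in free energy.

How often such an estimate holds was counted on some computed cases of the class; for further cases it may hold less often.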